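Let us start with what is drawn. In `COC(=O)C[N+:6](=[CH2:3])[O-:8]` the methylene carbon C3 carries only hydrogens, N6 bears the formal positive charge and a methylene arm that leads to a methyl ester, and O8 bears the formal negative charge. In `C/[CH:4]=[CH:2]/C=O` C4 carries a methyl group and C2 carries the formyl group. The product `COC(=O)C[N:6]1[CH2:3][C@H:4](C)[C@@H:2](C=O)[O:8]1` is a five-membered ring. Two new bonds are needed: C3-C4 forms and O8-C2 forms. In the drawing, C3-N6 drops to a single bond, and C4-C2 drops to a single bond. The path we look at is the endo one, with the enal s-cis.

How high would one put the barrier from the structures alone? The forecaster reasoned that the s-cis form of the enal costs something against s-trans, which should add to the barrier. It thought that the methyl group on C4 would add some drag as well. For the reaction energy the forecaster reasoned that two pi bonds are traded for two sigma bonds, and it expected the lost conjugation of the enal to take back only part of that.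

Now we need an energy, and a convention for it: what follows is electronic energy at ωB97M-V/def2-TZVP on geometries from B3LYP-D3(BJ)/def2-SVP in the gas phase wherever nothing else is named, with each barrier counted from the separated molecules. For this saddle point we get a barrier of 6.7 kcal/mol in electronic energy above the separated molecules at ωB97M-V/def2-TZVP//B3LYP-D3(BJ)/def2-SVP in the gas phase. On the height of the climb, the blind forecast of 14.0 kcal/mol for the barrier in electronic energy above the separated molecules at ωB97M-V/def2-TZVP//B3LYP-D3(BJ)/def2-SVP in the gas phase was 7.3 kcal/mol too high. The blind forecast of -28.0 kcal/mol for the reaction energy in electronic energy between the separate, relaxed molecules of the two sides at ωB97M-V/def2-TZVP//B3LYP-D3(BJ)/def2-SVP in the gas phase was 4.2 kcal/mol too high.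

Next we walk through the kinds of energy. Zero-point energy is the vibrational energy that a molecule keeps even in its lowest vibrational state. With it included we have a barrier of 8.9 kcal/mol in electronic energy with zero-point energy above the separated molecules at ωB97M-V/def2-TZVP//B3LYP-D3(BJ)/def2-SVP in the gas phase. The enthalpy version is a barrier of 8.0 kcal/mol in enthalpy above the separated molecules at ωB97M-V/def2-TZVP//B3LYP-D3(BJ)/def2-SVP in the gas phase. For the free energy, going from electronic energy to free energy (harmonic, 1 atm) at B3LYP-D3(BJ)/def2-SVP in the gas phase raises the barrier, counted from the separated molecules, by 16.5 kcal/mol. Treating the low modes differently leaves us with a barrier of 23.2 kcal/mol in free energy (low modes after Grimme, 1 atm) above the separated molecules at ωB97M-V/def2-TZVP//B3LYP-D3(BJ)/def2-SVP in the gas phase. With the other standard state we write a barrier of 21.3 kcal/mol in free energy (low modes after Grimme, 1 M) above the separated molecules at ωB97M-V/def2-TZVP//B3LYP-D3(BJ)/def2-SVP in the gas phase.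

Then the level of theory, same geometries throughout: on the geometries optimised at B3LYP-D3(BJ)/def2-SVP, the saddle point's and those of the minima on both sides, the barrier in electronic energy above the separated molecules in the gas phase comes to -1.7 kcal/mol at B3LYP-D3(BJ)/def2-SVP, 6.4 kcal/mol at ωB97X-D/6-311+G(d,p), 8.8 kcal/mol at ωB97X-D/def2-TZVP and 6.7 kcal/mol at ωB97M-V/def2-TZVP. Last, the medium, and we take acetonitrile on the board: going from the gas phase to the SMD (solvation model based on density) continuum model of acetonitrile at B3LYP-D3(BJ)/def2-SVP, in electronic energy, raises the barrier, counted from the separated molecules, by 5.7 kcal/mol. For toluene, going from the gas phase to the SMD (solvation model based on density) continuum model of toluene at B3LYP-D3(BJ)/def2-SVP, in electronic energy, raises the barrier, counted from the separated molecules, by 3.6 kcal/mol.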